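The ring of atoms in which the bonds change exists at the saddle point alone, and its members are read from the reaction as drawn: `CNC(=O)/[CH:8]=[CH:1]/[CH2:5][O:7][C:4]#[N:3]>>CNC(=O)[C@@H:8]([CH:1]=[CH2:5])[N:3]=[C:4]=[O:7]`. The step drawn here, read from left to right, is a [3,3]-sigmatropic rearrangement of an allylic cyanate or thiocyanate to an isocyanate or isothiocyanate.

The reactant is `CNC(=O)/[CH:8]=[CH:1]/[CH2:5][O:7][C:4]#[N:3]` and the product is `[CH2:5]=[CH:1][C@@H:8]([N:3]=[C:4]=[O:7])C(=O)NC`. Going round from the nitrogen, the reacting atoms run N3, C4, O7, C5, C1, C8 and back to N3; at the saddle point these six atoms form a ring, and the amide carbonyl group is turned s-cis to the reacting C1-C8 double bond. In the reactant the same atoms form an open chain. N3 is the terminal nitrogen of the cyano group, triply bonded to C4; C4 is joined to O7, O7 to the methylene carbon C5, and C5 to C1, which is doubly bonded to C8.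

The reacting atoms carry one substituent beyond hydrogen, and it stands at the alkene terminus: C8 bears the amide group through its carbonyl carbon, and the amide nitrogen carries a methyl group and one hydrogen. C8 and C1 have one hydrogen each, and C5 has two. The alkene is drawn trans, with the amide group on C8 and the methylene carbon C5 on C1 across the double bond from each other.

Between the two ends one bond forms and one breaks. N3-C8 forms, joining the cyano nitrogen to the alkene carbon that bears the amide group, and O7-C5 breaks, parting the methylene carbon from the oxygen. The remaining four bonds of the reacting atoms change their order as drawn: C4-O7 rises to a double bond, C5-C1 rises to a double bond, C1-C8 drops to a single bond, and N3-C4 goes from a triple to a double bond.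

In the product C8 is drawn as a stereocentre, bearing one hydrogen, the amide group, the isocyanate group through N3, and a vinyl group made up of C1 and C5. The amide group stays attached to C8 at both ends of the step. The alkene carbon next to the amide group has become the carbon that carries nitrogen, and the methylene carbon that carried oxygen has become the terminal carbon of the new alkene.

At B3LYP-D3(BJ)/def2-SVP in the gas phase: electronic energies, counted from the minimum at the reactant end of the path; a bond's progress is the share made of its change in Wiberg bond order between the path's two ends. 11.8 kcal/mol up to the saddle point, -28.7 kcal/mol from end to end of the path. The saddle point has N3-C8 at 2.49 Å (bond order 0.16) and O7-C5 at 2.06 Å (bond order 0.32). There the two forming and breaking bonds have come 39% of their way on the mean; in its class, 162 steps computed alike, the median is 38% and eight of ten lie between 34% and 41%: this step lies inside that span. Of these steps the half with a reaction energy of -29.8 kcal/mol or under has its saddle points at a median of 36%, the other half at 40%: in this class the bonds have come less far at the saddle points of the more downhill steps; this step is of the less downhill half. Three classes, computed alike and ordered by their median reaction energies, each with that median and, behind it, the median of how far the bonds have come at its saddle points: 120 steps of the kind a 1,3-dipolar cycloaddition of an azomethine imine to an alkene: -37.5 kcal/mol, 31%; this step's own class, 162 steps: -29.8 kcal/mol, 38%; 408 steps of the kind a cheletropic loss of sulfur dioxide from a 3-sulfolene to a diene: +1.1 kcal/mol, 54%. A next step of this step's class has 4 points to allow for around the class's median: eight of ten or more of its steps keep within that; less far the more downhill that next step is. At the more reliable ωB97M-V/def2-TZVP the median reaction energy for the cheletropic loss of sulfur dioxide from a 3-sulfolene to a diene would be about +14 kcal/mol in place of +1.1 kcal/mol.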